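`O=[C:7]=[CH:6]Br.C[CH:5]=[O:8]>>C[C@H:5]1[C@@H:6](Br)[C:7](=O)[O:8]1`

`O=[C:7]=[CH:6]Br.CC(C)(C)[CH:5]=[O:8]>>CC(C)(C)[C@@H:5]1[C@H:6](Br)[C:7](=O)[O:8]1`

Taken from left to right as drawn, the one reaction is a [2+2] cycloaddition of a ketene with a carbonyl compound to a beta-lactone and so is the other.

A single change separates the two reactions: the methyl group of the methyl member is replaced by a tert-butyl group in the tert-butyl member. The left-hand side of each reaction holds two molecules. One is the same ketene in both members, in which C6 carries bromine and is doubly bonded to C7. The other is the carbonyl compound, with a double bond between the carbonyl carbon C5 and the oxygen O8. The right-hand side of each reaction is one molecule, and it contains a four-membered ring of three carbons and one oxygen. The ring runs through C5, C6, C7 and O8, and its closure requires two new bonds, C6-C5 and C7-O8. What is gone is one bond of each of two double bonds: C6-C7 drops to a single bond and C5-O8 drops to a single bond. The changed group is attached directly to C5 on both sides of each reaction. It therefore stands on an atom whose bonds change, and in the product that atom is bonded to both C6 and O8.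

Two reaction energies within 1.0 kcal/mol of each other are too close to call; otherwise the more negative one is named as the lower; only the kind of energy changes; level and medium stay B3LYP-D3(BJ)/def2-SVP and the gas phase; both reaction energies are defined alike: the difference between the separate, relaxed molecules of the two sides, with the left-hand side subtracted; the structures of reactants and products were optimised once, at B3LYP-D3(BJ)/def2-SVP, and their harmonic frequencies come from that level too; each free energy is that of ideal gases at 1 atm and 298.15 K; both reactions join two molecules into one; the entropy lost with the free motion of two molecules enters only the free energy, with a plus sign.

In electronic energy the reaction energy of the methyl member is -36.1 kcal/mol and that of the tert-butyl member -34.0 kcal/mol: the methyl member is lower in reaction energy by 2.1 kcal/mol.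

In free energy, -17.9 kcal/mol is computed as the reaction energy of the methyl member, -15.4 kcal/mol as that of the tert-butyl member: the methyl member is lower in reaction energy by 2.5 kcal/mol.

Subtracting the methyl member's reaction energy from the tert-butyl member's gives the energy of a formal exchange: the tert-butyl member's reaction forwards, the methyl member's backwards.

From electronic energy to free energy, +18.2 kcal/mol is the shift of the methyl member's reaction energy and +18.6 kcal/mol that of the tert-butyl member's; that takes the difference from +2.1 kcal/mol to +2.5 kcal/mol: a change of 0.4 kcal/mol.

Within the class (461 counted pairs from 357 reactions), a pair's difference changes by a median of 0.3 kcal/mol, against 18.1 kcal/mol for a reaction energy alone, both as sizes; in eight pairs out of ten the change is 0.7 kcal/mol or less; of 393 pairs with a lower member in electronic energy, that member is still the lower in free energy in 378, the other one in none, and the call is too close in 15; this pair was itself counted.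

On a further pair from this class, estimate the difference in free energy by the one in electronic energy; eight times out of ten the two lie within 0.7 kcal/mol; of the 393 ranked pairs the ranking survives in 378; the 0.3 kcal/mol of a difference compares with 18.1 kcal/mol for a reaction energy on its own: at least double; the accuracy of the harmonic treatment is not what these counts test.

In this pair the difference changes by 0.4 kcal/mol, within the rule's 0.7 kcal/mol; the ranking is the same both times: the methyl member lies lower in electronic energy and in free energy.

How often such an estimate holds was counted on some computed cases of the class; for further cases it may hold less often.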